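`c1ccc([N+:5](=[CH2:4])[O-:3])cc1.FC(F)(F)[CH:9]=[CH2:7]>>FC(F)(F)[C@@H:9]1[O:3][N:5](c2ccccc2)[CH2:4][CH2:7]1`

`c1ccc([N+:5](=[CH2:4])[O-:3])cc1.C[CH:9]=[CH2:7]>>C[C@@H:9]1[O:3][N:5](c2ccccc2)[CH2:4][CH2:7]1`

The pair shown is made of two reactions of a single class: each time, from left to right as drawn, a 1,3-dipolar cycloaddition of a nitrone to an alkene.

A single group separates the two reactions: the trifluoromethyl member carries a trifluoromethyl group on C9, where the methyl member carries a methyl group. The left-hand side of each reaction holds two molecules. The nitrone is the same in both members: its methylene end C4 is doubly bonded to N5, which also bears a phenyl ring and the oxygen O3, with a formal positive charge on N5 and a formal negative charge on O3. The alkene has a methylene end C7 doubly bonded to C9. The right-hand side of each reaction holds one molecule, a ring of five atoms in the sequence O3, N5, C4, C7, C9, with no formal charges. Two bonds form in both members: C4-C7 joins the two methylene ends, and O3-C9 closes the ring. No connection between two atoms is gone on the right-hand side, while C4-N5 drops to a single bond and C7-C9 drops to a single bond. The changed group stands on C9 on both sides, directly on an atom whose bonds change. On the left-hand side, C9 is an alkene carbon. On the right-hand side, C9 is the ring carbon bonded to O3 and C7, and it bears the group and a hydrogen as well, drawn as a stereocentre.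

Two reaction energies within 1.0 kcal/mol of each other are too close to call; otherwise the more negative one is named as the lower; only the level changes; the reaction energies stay electronic and in the gas phase; either member's reaction energy is a difference between the separate, relaxed molecules of the two sides: right-hand side less left-hand side; at neither level is a structure relaxed again: reactants and products stand as optimised at B3LYP-D3(BJ)/def2-SVP.

At B3LYP-D3(BJ)/def2-SVP, -38.5 kcal/mol is computed as the reaction energy of the trifluoromethyl member, -38.3 kcal/mol as that of the methyl member, 0.2 kcal/mol from each other: no lower member is named.

The trifluoromethyl member has a reaction energy of -39.3 kcal/mol at ωB97M-V/def2-TZVP, the methyl member one of -40.5 kcal/mol; the two differ by 1.2 kcal/mol, with the methyl member the lower.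

The difference, the methyl member's reaction energy less the trifluoromethyl member's, is what a formal exchange would cost or give: the methyl member's reaction forwards together with the trifluoromethyl member's backwards.

On going from B3LYP-D3(BJ)/def2-SVP to ωB97M-V/def2-TZVP the reaction energy of the trifluoromethyl member shifts by -0.8 kcal/mol, the one of the methyl member by -2.2 kcal/mol; the difference was +0.2 kcal/mol and becomes -1.2 kcal/mol: a change of 1.4 kcal/mol.

The count for this class covers 534 pairs built from 643 reactions: the median sizes are 3.7 kcal/mol for the shift of a reaction energy and 0.8 kcal/mol for the change of a difference; in eight pairs out of ten the change stays at 1.6 kcal/mol or less; a lower member can be named at B3LYP-D3(BJ)/def2-SVP in 385 pairs: at ωB97M-V/def2-TZVP the same member is lower in 341, the other in 1, and the call is too close in 43; this pair is one of the pairs counted for the class.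

For a pair of the class that was not counted, the difference at B3LYP-D3(BJ)/def2-SVP is kept as the estimate at ωB97M-V/def2-TZVP, with 1.6 kcal/mol either way covering eight cases out of ten; the ranking is kept in 341 of 385 ranked pairs; single reaction energies are shifted at least twice as much, 3.7 kcal/mol against 0.8 kcal/mol in the median; the counts compare one setting with the other and give no verdict on either level.

The rule, applied to this pair, misses by 1.4 kcal/mol, within the 1.6 kcal/mol allowed; at B3LYP-D3(BJ)/def2-SVP no lower member can be named, while at ωB97M-V/def2-TZVP the methyl member lies lower.

How often such an estimate holds was counted on some computed cases of the class; for further cases it may hold less often.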